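The bonds that have to break in `CC(C)C[C:2]1=[CH:4][CH2:5][N:6]=[N:9][C@H:8]1C>>CC(C)C/[C:2]([CH:4]=[CH2:5])=[CH:8]\C.[N:6]#[N:9]` are C5-N6 and C8-N9, and the drawing makes no bond between atoms that start unbonded. The step drawn here, read from left to right, is a retro-Diels-Alder loss of dinitrogen from a 3,6-dihydropyridazine to a diene. The reactant is a six-membered ring of four carbons and two nitrogens, running C2, C4, C5, N6, N9, C8 and closing through the bond from C8 to C2. It has one double bond between C2 and C4 and another between N6 and N9. C5 is a methylene carbon with two hydrogens. C8 is a stereocentre bearing one hydrogen and a methyl group. C2 carries an isobutyl group, and C4 carries one hydrogen. With C5-N6 and C8-N9 broken, N6 and N9 leave as dinitrogen, and N9-N6 rises to a triple bond. Among the carbons, C4-C2 drops to a single bond, while C5-C4 and C2-C8 each rise to a double bond. The diene is drawn with a methylene end at C5 and with the methyl group on C8 cis to the isobutyl group on C2. The geometries are those optimised in the gas phase, and a solvent model enters by single-point energies on them; each barrier stands above the reactant at its lowest located minimum; all barriers rest on electronic energies from B3LYP-D3(BJ)/def2-SVP. This step's barrier is 9.1 kcal/mol in the gas phase and 11.1 kcal/mol in a conductor-like polarizable continuum model of acetonitrile, a shift of +2.0 kcal/mol with the change of medium. Taking the 345 counted steps of the class together, the median shift of the barrier is +1.9 kcal/mol; eight of ten lie between +0.8 kcal/mol and +2.3 kcal/mol; this step is one of the counted; it lies within that span. Where a further step of this class comes in, the estimate of the barrier in the conductor-like model of acetonitrile is the value in the gas phase plus 1.9 kcal/mol; the margin that goes with the estimate is 1.1 kcal/mol, the span's greatest distance from the median; the margin takes up the spread of the shift: how near a continuum model comes to a real solvent is another matter; the margin of this class is larger than half of its median shift (1.1 kcal/mol against 1.9 kcal/mol): in eight of ten counted steps the barrier shifts the same way, by +0.8 kcal/mol at one end and +2.3 kcal/mol at the other. Taking this step as the case, 9.1 kcal/mol plus 1.9 kcal/mol is 11.0 kcal/mol, while the conductor-like model of acetonitrile gives 11.1 kcal/mol; the gap, 0.1 kcal/mol, lies inside the margin; without the 1.9 kcal/mol of the rule the gap is 2.0 kcal/mol.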